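In the substrate `c1(C2C[C@H](N(C(C)=O)N=2)c2ccc(C)cc2)c(C)nc2ccc[c:1](c2c1)[Cl:8]`, Cl8 is the one substituent on C1, a carbon of the carbocyclic ring of the quinoline. C1 is bonded to a ring-fusion carbon on one side and to a ring carbon bearing hydrogen on the other. The methyl group and the five-membered ring with its acetyl group stand on the nitrogen-bearing ring of the quinoline. The pyrrolide `c1c[n-:5]cc1` is a five-membered ring with its formal negative charge on N5. Written as one step, the reaction is `[C@H]1(CC(c2cc3[c:1]([Cl:8])cccc3nc2C)=NN1C(C)=O)c1ccc(cc1)C.c1[n-:5]ccc1>>C1(c2c(nc3ccc[c:1](c3c2)-[n:5]2cccc2)C)=NN(C(=O)C)[C@H](c2ccc(cc2)C)C1.[Cl-:8]`. In kind, the step is an attack of an anionic nucleophile at an aromatic carbon that carries a halogen. Between the two sides, C1-N5 forms and C1-Cl8 breaks. What are the lengths of these two bonds at the transition state? Which partner gives electrons? How high does the barrier lie, and where does the step end?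

The substrate in the computation gives C1-Cl8 measuring 1.74 Å at the path's reactant end. The computed saddle point has lengths of 1.99 Å for C1-N5 and 1.79 Å for C1-Cl8 at the transition state. GFN2-xTB provided charges and Wiberg bond orders. How far has each bond changed in this structure? The transition state has C1-N5 with a bond order of 0.40 at the transition state and C1-Cl8 with a bond order of 0.90. The electrons come from the anion: the pyrrolide has given up charge at the transition state, and the substrate has taken up charge at the transition state. The product, with N5 bonded to the quinoline ring, has C1-N5 measuring 1.42 Å at the product end.

Now the energies. Barriers start from the partners' complex, as gas-phase free energy (low modes after Grimme, 1 atm and 298 K), unless said otherwise. A neural network potential named OrbMol v2 yielded both energies and geometries. The computed step carries a 16.8 kcal/mol barrier. For the step as a whole, the calculation gives a reaction energy that comes to -35.9 kcal/mol between the two end minima, where the products remain together as one complex. One initial conformer stands behind the barrier. The potential imitates ωB97M-V with def2-TZVPD. To match DFT on steps of this kind, the energy of the saddle point was lowered by three tenths of a kcal/mol.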